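We write the step on the board: `Clc1ccccc1[C@@:1]12[CH:2]=[CH:9][C@@H:5]([CH:7]=[CH:6]1)[CH2:10][CH2:3]2>>Clc1ccccc1-[c:1]1[cH:2][cH:9][cH:5][cH:7][cH:6]1.[CH2:10]=[CH2:3]`. The forecaster pictured a six-membered ring turning into an arene once the saturated bridge had gone.

The step drawn here, read from left to right, is a retro-Diels-Alder loss of an alkene from a bicyclooctadiene to an arene.

Let us read the drawing slowly. C1 and C5 are the two bridgeheads. C1 bears the chlorophenyl group and C5 bears a hydrogen. Three two-carbon bridges join them: C2 and C9 with a drawn double bond, C6 and C7 with a second drawn double bond, and C3 and C10 with a single bond between them. C1-C3 and C5-C10 are the two bonds that break. The six atoms C1, C2, C9, C5, C7 and C6 stay behind as the new arene ring, still carrying the chlorophenyl group on C1. C3 and C10 leave as ethylene, and C10-C3 rises to a double bond.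

Now the forecaster's line of thought. The forecaster reasoned that the barrier would be set by how much of the stabilisation of the new ring was already felt at the transition state while the two sigma bonds were still partly intact. It reasoned that the aryl group on C1 would lower the barrier from that of a parent bridged diene, because the radical or partial-charge character developing at C1 would spread into the chlorophenyl ring. The forecaster mistook the chlorine for a remote substituent, though it is ortho to the aryl carbon bonded to C1, and judged that it would change little. The forecaster expected C1-C3 to be stretched further at the saddle point than C5-C10, because the aryl group would stabilise its cleavage and C5 would have only hydrogen. The forecaster concluded that the transition state would be central, with both bonds partly broken and the ring partly flattened toward the arene.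

We want three things from the calculation: how far the two bonds stretch, how high the climb is, and where along the path the saddle point stands. Let us take the geometry to begin with.

At the start, the optimised structure has a C1-C3 distance of 1.58 Å at the reactant end of the path and a C5-C10 distance of 1.57 Å. Moving up to the saddle point, the calculation has a C1-C3 distance of 2.16 Å at the transition state. The forecast of 2.35 Å for C1-C3 came out 0.19 Å too long. The other breaking bond comes in with a C5-C10 distance of 2.05 Å. The forecast of 2.15 Å for C5-C10 came out 0.10 Å too long, which counts as a hit. Side by side, C1-C3 at the transition state, 2.16 Å, is longer than C5-C10, 2.05 Å.

Now the energy, and we fix our terms: energies are given in electronic energy at ωB97M-V/def2-TZVP//B3LYP-D3(BJ)/def2-SVP in the gas phase, unless something else is named, and a barrier is counted from the minimum at the reactant end of the path. Over the step as a whole the calculation arrives at a reaction energy in electronic energy between the minima at the two ends of the path at ωB97M-V/def2-TZVP//B3LYP-D3(BJ)/def2-SVP in the gas phase that comes to -4.9 kcal/mol. For the climb itself we line up several functionals on the same structures. Keeping the structures of the saddle point and of the minima on both sides as B3LYP-D3(BJ)/def2-SVP gave them, the barrier in electronic energy above the minimum at the reactant end of the path in the gas phase is 29.0 kcal/mol at B3LYP-D3(BJ)/def2-SVP, 29.0 kcal/mol at B3LYP/6-31G(d), 33.0 kcal/mol at M06-2X/def2-TZVP, 37.5 kcal/mol at ωB97X-D/def2-SVP and 35.8 kcal/mol at ωB97M-V/def2-TZVP. The blind forecast of 37.0 kcal/mol for the barrier in electronic energy above the minimum at the reactant end of the path at ωB97M-V/def2-TZVP//B3LYP-D3(BJ)/def2-SVP in the gas phase came out 1.2 kcal/mol too high, which counts as a hit.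

Does the surrounding medium move anything? Two continuum checks go on the board. Going from the gas phase to the SMD (solvation model based on density) continuum model of acetonitrile at B3LYP-D3(BJ)/def2-SVP, in electronic energy, moves the barrier, counted from the reactant at its lowest located minimum, by 0.1 kcal/mol, which counts as about the same. Going from the gas phase to the SMD (solvation model based on density) continuum model of toluene at B3LYP-D3(BJ)/def2-SVP, in electronic energy, moves the barrier, counted from the reactant at its lowest located minimum, by 0.2 kcal/mol, which counts as about the same.

That leaves the shape of the path. The path has a single stage. To say where the saddle point stands we need one more convention: the charges are IAO charges and the bond orders are of Wiberg's kind, in the IAO basis, at B3LYP-D3(BJ)/def2-SVP. The two breaking bonds show C1-C3 with a bond order of 0.46 at the transition state and C5-C10 with a bond order of 0.50. Going round the ring from C1, we have C1-C2 with a bond order of 1.18 and C2-C9 with a bond order of 1.68. The departing bridge has C10-C3 with a bond order of 1.41. The bond order of C1-C3 at the transition state, 0.46, and that of C5-C10, 0.50, are about the same. C1-C3 has made 51% of its change in bond order at the transition state, and C5-C10 has made 47% of its change in bond order. On average the two breaking bonds stand at 49% of their change in bond order. At the transition state, C1-C3 and C5-C10 are about equally far along. As to the position of the saddle point along the path, the blind forecast that the transition state would be central holds: the saddle point is central.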